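`COC(=O)[C@:6]12[C@](C)(F)C[C@H:2]([CH:5]=[CH:1]1)[O:7][C:4]2=O`

Looking at the drawing from the reacting atoms outward, C6 carries a methyl ester and is bonded to a ring carbon bearing both a fluorine and a methyl group, while C2 carries one hydrogen and is bonded to a ring methylene: `COC(=O)[C@:6]12[C@](C)(F)C[C@H:2]([CH:5]=[CH:1]1)[O:7][C:4]2=O>>COC(=O)[C:6]1=[CH:1][CH:5]=[CH:2]C[C@@]1(C)F.O=[C:4]=[O:7]`.

As drawn, from left to right, this step is a retro-Diels-Alder loss of carbon dioxide from the bicyclic adduct of a 2-pyrone and an alkene.

The starting material, `COC(=O)[C@:6]12[C@](C)(F)C[C@H:2]([CH:5]=[CH:1]1)[O:7][C:4]2=O`, has C6 and C2 as its bridgeheads, and three bridges of two atoms each run between them. One bridge is C1 and C5, joined by a double bond. The second is C4 and O7, with C4 also holding a carbonyl oxygen. The third is the fluorine-bearing carbon and the methylene. Any two of these bridges make a six-membered ring.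

Two molecules stand on the product side. One is `COC(=O)[C:6]1=[CH:1][CH:5]=[CH:2]C[C@@]1(C)F`, a single six-membered ring of carbon atoms made up of C6, C1, C5, C2, the methylene and the fluorine-bearing carbon. The other is `O=[C:4]=[O:7]`, built from C4, O7 and the carbonyl oxygen.

Two bonds break: C6-C4 and C2-O7. No pair of atoms that stood apart in the bicycle is joined on the product side. C6-C1 rises to a double bond, C5-C2 rises to a double bond, and C1-C5 drops to a single bond. O7-C4 rises to a double bond, which gives C4 two double bonds to oxygen.

The methyl ester ends up on a double-bond carbon, with the fluorine-bearing carbon right beside it. C2 ends up with no oxygen on it.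

One set of geometries, optimised at B3LYP-D3(BJ)/def2-SVP, serves both levels; electronic energies in the gas phase are used throughout; each reaction energy is taken between the separate, relaxed molecules of the two sides.

This step's reaction energy reads -8.7 kcal/mol at M06-2X/def2-TZVP and -6.6 kcal/mol at ωB97M-V/def2-TZVP; the shift is +2.1 kcal/mol.

For this class (384 counted steps), shifts run from +1.4 kcal/mol to +2.4 kcal/mol in eight cases of ten, with a median of +1.8 kcal/mol; among those counted, this step lies inside that span.

As to a further step of the class, the reaction energy at ωB97M-V/def2-TZVP is estimated as the one at M06-2X/def2-TZVP plus 1.8 kcal/mol; 0.6 kcal/mol is the margin, that span's farthest reach from its median; that margin is on the change of level alone.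

Worked on this step, -8.7 kcal/mol plus 1.8 kcal/mol makes -6.9 kcal/mol; the calculation at ωB97M-V/def2-TZVP has -6.6 kcal/mol; the two values lie 0.3 kcal/mol apart, inside the margin.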